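`C/[N+:7]([CH2-:6])=[CH:5]/c1ccc(F)cc1.C[C:2]#[CH:9]>>C[N:7]1[CH2:6][C:2](C)=[CH:9][C@@H:5]1c1ccc(F)cc1`

`CC(C)/[CH:5]=[N+:7](/C)[CH2-:6].C[C:2]#[CH:9]>>CC(C)[C@H:5]1[N:7](C)[CH2:6][C:2](C)=[CH:9]1`

The two reactions shown share their class: either one, taken from left to right as drawn, is a 1,3-dipolar cycloaddition of an azomethine ylide to an alkyne.

Both reactions start from the same alkyne, propyne, with the methyl group on C2 and the terminal hydrogen on C9. The other molecule on each left-hand side is an open-chain ylide built around N7. N7 carries a positive charge and a methyl group, C6 is a methylene end with the negative charge, and C5 is joined to N7 by a double bond. Each right-hand side holds one neutral molecule, a five-membered ring running from N7 through C6, C2, C9 and C5 and back to N7. Two bonds are new there: C5-C9 and C6-C2. No pair of atoms loses its bond altogether: C5-N7 drops to a single bond, and the triple bond C9-C2 drops to a double bond. The one group changed sits on C5. The 4-fluorophenyl member has a 4-fluorophenyl ring there, attached through the ring carbon opposite the fluorine, and the isopropyl member has an isopropyl group, attached through its central carbon. On both sides of each reaction, this group stands directly on C5, an atom whose bonds change. In the product, C5 is the ring carbon between N7 and C9.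

One definition serves both members: right-hand side less left-hand side, taken between the separate, relaxed molecules of the two sides; lower means more negative or less positive, and a lower member is named only where the two differ by more than 1.0 kcal/mol; the four numbers rest on the structures optimised at B3LYP-D3(BJ)/def2-SVP; the reaction energies compared are electronic ones, for the gas phase.

For the reaction energy at B3LYP/def2-SVP the calculation returns -73.9 kcal/mol for the 4-fluorophenyl member and -78.2 kcal/mol for the isopropyl member; the isopropyl member's reaction energy is the lower of the two, by 4.3 kcal/mol.

At B3LYP-D3(BJ)/def2-SVP the 4-fluorophenyl member shows a reaction energy of -80.6 kcal/mol, the isopropyl member one of -85.2 kcal/mol; the isopropyl member's reaction energy is the lower of the two, by 4.6 kcal/mol.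

Subtracting the 4-fluorophenyl member's reaction energy from the isopropyl member's gives the energy of a formal exchange: the isopropyl member's reaction forwards, the 4-fluorophenyl member's backwards.

Between B3LYP/def2-SVP and B3LYP-D3(BJ)/def2-SVP the shifts in reaction energy are -6.7 kcal/mol for the 4-fluorophenyl member, -7.0 kcal/mol for the isopropyl member: the difference goes from -4.3 kcal/mol to -4.6 kcal/mol, a change of 0.3 kcal/mol.

For 876 counted pairs from 582 reactions of the class, 0.6 kcal/mol is the median size of a difference's change, 7.5 kcal/mol that of a reaction energy's shift; in eight pairs out of ten the change is 1.2 kcal/mol or less; for the 784 pairs that can be ranked at B3LYP/def2-SVP, the ranking at B3LYP-D3(BJ)/def2-SVP is the same in 755, reversed in none and too close to call in 29; the pairs counted for the class include this pair.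

If a pair is a new one of this class, the difference at B3LYP/def2-SVP is kept as the estimate at B3LYP-D3(BJ)/def2-SVP, with 1.2 kcal/mol either way covering eight cases out of ten; of the 784 ranked pairs the ranking survives in 755; single reaction energies are shifted at least twice as much, 7.5 kcal/mol against 0.6 kcal/mol in the median; the counts compare one setting with the other and give no verdict on either level.

Carried over unchanged, this pair's difference would be off by 0.3 kcal/mol, within the 1.2 kcal/mol allowed; and the isopropyl member keeps the lower reaction energy from B3LYP/def2-SVP to B3LYP-D3(BJ)/def2-SVP.

How often such an estimate holds was counted on some computed cases of the class; for further cases it may hold less often.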